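In the reaction as drawn, `C[Si](C)(C)[N:1]=[N+:2]=[N-:6].N#C[C:8](C#N)=[CH2:9]>>C[Si](C)(C)[N:1]1[N:2]=[N:6][CH2:9][C:8]1(C#N)C#N`, a trimethylsilyl group sits on N1 of the azide and two cyano groups sit on C8 of the alkene, and C9 at the other end of the carbon-carbon double bond is a methylene end with two hydrogens. The step drawn here, read from left to right, is a 1,3-dipolar cycloaddition of an azide to an alkene. The azide `C[Si](C)(C)[N:1]=[N+:2]=[N-:6]` is an unbranched chain of three nitrogens in the order N1, N2, N6, drawn with a formal positive charge on N2 and a formal negative charge on N6. The alkene `[CH2:9]=[C:8](C#N)C#N` has C8 and C9 as its reacting atoms. Two bonds form: N1-C8 joins the nitrogen bearing silicon to the carbon bearing the cyano groups, and N6-C9 joins the terminal nitrogen to the methylene end. C8-C9 drops to a single bond, and N1-N2 drops to a single bond. The product `C[Si](C)(C)[N:1]1[N:2]=[N:6][CH2:9][C:8]1(C#N)C#N` is a five-membered ring of N1, N2, N6, C9 and C8 with no formal charges; the trimethylsilyl group stays on N1, and C9 stands between N6 and C8. Barriers are heights above the separated molecules; nothing was optimised in a solvent model: the gas-phase geometries are kept, and the energy in such a model is computed on them as they are; the level is B3LYP-D3(BJ)/def2-SVP throughout, and the kind of energy is electronic. The barrier of this step is 10.4 kcal/mol in the gas phase, 11.5 kcal/mol in a conductor-like polarizable continuum model of toluene: the change of medium shifts the barrier by +1.1 kcal/mol. With 759 steps of this class counted, a median shift of +0.9 kcal/mol is found, and a span of +0.4 kcal/mol to +1.6 kcal/mol for eight of ten; this step, itself counted, lies within that span. With a further step of the class in view, the estimate of the barrier in the conductor-like model of toluene is the value in the gas phase plus 0.9 kcal/mol; that estimate has a margin of 0.7 kcal/mol, the span's greatest distance from the median; the margin is as wide as the shift scatters in the class and says nothing of a model's accuracy; more than half of the median shift is margin here (0.7 kcal/mol of 0.9 kcal/mol): the direction carries to a further step, the size much less so. Taking this step as the case, 10.4 kcal/mol plus 0.9 kcal/mol is 11.3 kcal/mol; the calculation in the conductor-like model of toluene gives 11.5 kcal/mol, and that leaves 0.2 kcal/mol, inside the margin; without the 0.9 kcal/mol of the rule the gap is 1.1 kcal/mol.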